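The bonds to be made and broken stand in the reaction as drawn, `C/[C:1](N)=[C:6](\N)[C:5](O)=[C:9](N)[NH2:7]>>[H]/[N:7]=[C:9](N)/[C:5](O)=[C:6](/N)[CH:1](C)N`: C1-H7 forms and N7-H7 breaks. What happens to the chain between those two ends? Walk along it and you meet four links that change. C9-N7 rises to a double bond, C5-C9 drops to a single bond, C5-C6 rises to a double bond, and C6-C1 drops to a single bond. Now count the reacting atoms: H7, N7, C9, C5, C6 and C1. At the saddle point they form a ring of six atoms.

That saddle point and the minima on both sides were optimised at B3LYP-D3(BJ)/def2-SVP in the gas phase. B3LYP/def2-SVP and ωB97M-V/def2-TZVP are single points on those geometries. You have two open questions. How high is the barrier for this step? And how far does that number differ when you change the level and keep the geometries?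

One convention before any number: energies are given in electronic energy at B3LYP-D3(BJ)/def2-SVP in the gas phase, unless something else is named, and a barrier is counted from the minimum at the reactant end of the path. Start with the level of the geometries. In the calculation, carrying H7 from N7 to C1 takes a barrier in electronic energy above the minimum at the reactant end of the path at B3LYP-D3(BJ)/def2-SVP in the gas phase that comes to 18.6 kcal/mol. And the step as a whole? Here the calculation finds a reaction energy of -10.4 kcal/mol in electronic energy between the minima at the two ends of the path at B3LYP-D3(BJ)/def2-SVP in the gas phase.

Which level do you take next? Take B3LYP/def2-SVP. Carrying H7 across now takes a barrier in electronic energy above the minimum at the reactant end of the path at B3LYP/def2-SVP//B3LYP-D3(BJ)/def2-SVP in the gas phase that comes to 18.9 kcal/mol. For the step as a whole you get a reaction energy of -10.5 kcal/mol in electronic energy between the minima at the two ends of the path at B3LYP/def2-SVP//B3LYP-D3(BJ)/def2-SVP in the gas phase. How far is that barrier from the one you started with? In electronic energy in the gas phase, the change from B3LYP-D3(BJ)/def2-SVP to B3LYP/def2-SVP//B3LYP-D3(BJ)/def2-SVP moves the barrier, counted from the minimum at the reactant end of the path, by 0.3 kcal/mol, which counts as about the same.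

One level remains, with another functional and another basis set in its name. What does the same saddle point give you there? The computed step takes a barrier in electronic energy above the minimum at the reactant end of the path at ωB97M-V/def2-TZVP//B3LYP-D3(BJ)/def2-SVP in the gas phase that comes to 23.3 kcal/mol. Between its two ends you find a reaction energy of -9.8 kcal/mol in electronic energy between the minima at the two ends of the path at ωB97M-V/def2-TZVP//B3LYP-D3(BJ)/def2-SVP in the gas phase. And the distance from your starting level? In electronic energy in the gas phase, the change from B3LYP-D3(BJ)/def2-SVP to ωB97M-V/def2-TZVP//B3LYP-D3(BJ)/def2-SVP raises the barrier, counted from the minimum at the reactant end of the path, by 4.7 kcal/mol.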